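`COc1ccc([C:2](=O)[O:7]/[C:9](C)=[N:4]/C)cc1>>COc1ccc([C:2](=O)[N:4](C)[C:9](C)=[O:7])cc1`

`CC(C)(C)[C:2](=O)[O:7]/[C:9](C)=[N:4]/C>>CC(C)(C)[C:2](=O)[N:4](C)[C:9](C)=[O:7]`

As drawn, from left to right, either reaction is a Mumm rearrangement.

Same in both members: the chain is built on C9, which carries a methyl group, a double bond to N4 and a single bond to O7. N4 has a methyl group of its own and no acyl group. O7 links C9 to the acyl carbon C2, and C2 holds a carbonyl oxygen and one further group. The bond changes are also shared. N4-C2 forms and O7-C2 breaks. O7 and N4 are both attached to C9, and the acyl carbon C2 changes partner between these two neighbours of C9. At C9, C9-O7 rises to a double bond and C9-N4 drops to a single bond, leaving C9 as the carbonyl carbon of an acetyl group.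

The one changed group is the further group on C2, and C2 is itself a reacting atom: it is the carbon that takes on N4 and gives up O7. In the 4-methoxyphenyl member, a benzene ring is attached to C2 through one ring carbon, and a methoxy group stands para to that carbon. In the tert-butyl member, C2 is attached to a quaternary carbon bearing three methyl groups.

Each product is an imide. In the 4-methoxyphenyl member, N4 ends up with its methyl group, the acetyl group and a carbonyl group carrying 4-methoxyphenyl. In the tert-butyl member, N4 has its methyl group, the acetyl group and a carbonyl group carrying tert-butyl.

The barriers are given in electronic energy, all of them at B3LYP-D3(BJ)/def2-SVP; no structure is optimised anew in the solvent model: the geometries are the gas-phase ones; for either member a barrier is the height above the reactant at its lowest located minimum; at 1.0 kcal/mol or less a gap counts as too close to call.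

For the 4-methoxyphenyl member the barrier in the gas phase is 21.9 kcal/mol, for the tert-butyl member it is 18.0 kcal/mol: the tert-butyl member has the lower barrier, by 3.9 kcal/mol.

In a conductor-like polarizable continuum model of acetonitrile the calculation gives 20.3 kcal/mol for the 4-methoxyphenyl member and 16.8 kcal/mol for the tert-butyl member; the gap is 3.5 kcal/mol, and the lower barrier is the tert-butyl member's.

With the change of medium the 4-methoxyphenyl member's barrier moves by -1.6 kcal/mol and the tert-butyl member's by -1.2 kcal/mol: the gap (the tert-butyl member's barrier less the 4-methoxyphenyl member's) goes from -3.9 kcal/mol to -3.5 kcal/mol and so moves by 0.4 kcal/mol.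

For the 141 pairs counted in this class, which 117 reactions make up, the same change of medium moves a barrier by 0.7 kcal/mol in the median and a pair's gap by 0.5 kcal/mol, sizes without sign; eight of ten gaps move by 1.1 kcal/mol or less; where the gap is called in the gas phase, in 74 pairs, the order holds in the conductor-like model of acetonitrile in 55, turns in none and is too close to call in 19; this pair is one of those counted.

As for a further pair of this class, carry the gap over from the gas phase to the conductor-like model of acetonitrile unchanged and allow 1.1 kcal/mol, which covers eight cases of ten; a single barrier moves further, though by less than twice as much: 0.7 kcal/mol in the median against 0.5 kcal/mol; these numbers are on the change of medium alone, not on how true the continuum model is.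

This pair's own move of the gap, 0.4 kcal/mol, lies within the 1.1 kcal/mol that covers eight cases of ten; and the order stands: the lower barrier is the tert-butyl member's in the gas phase and in the conductor-like model of acetonitrile.

How often such an estimate holds was counted on some computed cases of the class; for further cases it may hold less often.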